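Take the reaction as drawn, `C1(=O)CC[N:8](Cc2cc3c(N)nc(-c4occc4)nc3s2)CC1.[CH3:5][Br:3]>>c1coc(-c2nc(c3cc(C[N+:8]4(CCC(=O)CC4)[CH3:5])sc3n2)N)c1.[Br-:3]`, and look at what sits on the reacting atoms. N8 bears three carbons: two methylene groups of a ring that also holds a ketone group, and a third methylene that ties it to the sulfur-containing ring of a fused system. C5 is a methyl carbon with three hydrogens and Br3 on it. What changes between the two sides? N8-C5 forms and C5-Br3 breaks; in the products N8 carries a formal positive charge and Br3 stands alone as bromide with a formal negative charge. As drawn, the step is a substitution of halide by a tertiary amine.

So what is open? How high is the barrier of this step, in which kind of energy do you quote it, and from what do you count it?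

Before any number, here is the convention: gas-phase electronic energy is meant, measured from the separated molecules, save where noted. Energies and structures were produced by a neural network potential named OrbMol v2. For this saddle point the computation returns a barrier of 20.1 kcal/mol, in electronic energy, above the isolated molecules. The barrier comes from one starting conformer.

Now leave bare electronic energy behind. Which kind comes next here? Free energy, with the low modes treated after Grimme. That treatment counts each vibration as lying between an oscillator and a free rotor, and the softer the vibration, the closer to the rotor. Does it move the number? Free energy (low modes after Grimme, 1 atm and 298 K) instead of electronic energy lifts the barrier counted from the separated molecules by 14.4 kcal/mol. For this step you then quote a barrier of 34.5 kcal/mol, in free energy, above the isolated molecules.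

One more choice remains. Two partners give you two zeros, so where does the count begin? Counting from the complex of both partners instead of the separated molecules adds 6.2 kcal/mol to the electronic barrier. For the step at hand you then write a barrier of 26.3 kcal/mol, in electronic energy, above the complex of both partners. Change the kind of energy once more and the same saddle point stands at a barrier of 28.8 kcal/mol, in free energy, above the complex of the two partners. The potential was trained to match ωB97M-V/def2-TZVPD.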